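`c1ccc([C:9]#[N+:8][N-:7][C:5](C2CCC2)=[CH2:3])cc1`

A phenyl ring sits on C9 and a cyclobutyl ring on C5 in the step `c1ccc([C:9]#[N+:8][N-:7][C:5](C2CCC2)=[CH2:3])cc1>>c1ccc([C:9]2=[N:8][N:7]=[C:5](C3CCC3)[CH2:3]2)cc1`. As drawn, from left to right, this step is a 1,5-electrocyclisation of an N-vinyl nitrile imine.

The molecule on the left, `[CH2:3]=[C:5]([N-:7][N+:8]#[C:9]c1ccccc1)C1CCC1`, is an open chain whose backbone is an unbranched run of five atoms: C9, N8, N7, C5 and C3. The phenyl ring stands at one terminus of this run and a methylene group at the other. C9 carries no hydrogen and is triply bonded to N8, which bears a formal positive charge. N7 bears a formal negative charge and has two neighbours, N8 and C5, each joined to it by a single bond. C5 has three neighbours: N7, the cyclobutyl ring and C3, to which it is doubly bonded. C3 carries two hydrogens and has C5 as its only heavy neighbour.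

The molecule on the right, `c1ccc([C:9]2=[N:8][N:7]=[C:5](C3CCC3)[CH2:3]2)cc1`, is a neutral five-membered ring with two adjacent nitrogen atoms. The formal charges on N8 and N7 are absent from it. The new bond is C9-C3, which forms between the carbon bearing the phenyl ring and the methylene carbon and joins the two termini of the backbone. No bond of the reactant is gone from the product. C5-C3 drops to a single bond. N7-C5 rises to a double bond. C9-N8 drops to a double bond. In the ring, C3 is a methylene group flanked by C9 and C5.

Electronic energies in the gas phase are used throughout; a reaction energy is the difference between the reactant and the product, each at its lowest located minimum; the geometries come from B3LYP-D3(BJ)/def2-SVP and stay the same at both levels. At B3LYP-D3(BJ)/def2-SVP this step's reaction energy is -39.7 kcal/mol; at ωB97M-V/def2-TZVP it is -51.2 kcal/mol: a shift of -11.5 kcal/mol. Over 133 counted steps of this class, the median shift is -11.2 kcal/mol, with eight of ten between -12.4 kcal/mol and -10.3 kcal/mol; this step is among those counted and lies inside that span. On a further step of the class, the reaction energy at ωB97M-V/def2-TZVP is estimated as the one at B3LYP-D3(BJ)/def2-SVP less 11.2 kcal/mol; 1.2 kcal/mol is the margin, as far as that span reaches from the median; it is the shift's spread that the margin measures: how near either level comes to the true value is another matter. This step by the rule: -39.7 kcal/mol less 11.2 kcal/mol comes to -50.9 kcal/mol; the value computed at ωB97M-V/def2-TZVP is -51.2 kcal/mol; the two values lie 0.3 kcal/mol apart, inside the margin.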